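`CO[C:6]1=[CH:9][C@@H:7](C2CC2)[C:3]1=O`

Notes to self, reading the drawing before anything else. C6 carries a methoxy group through its oxygen. C7 carries a cyclopropyl group and one hydrogen, and it is the stereocentre of the molecule as drawn. C9 carries one hydrogen and no other group. C3 is the carbonyl carbon, with its oxygen as its one substituent.

The reactant `CO[C:6]1=[CH:9][C@@H:7](C2CC2)[C:3]1=O` is a four-membered carbon ring with one ketone carbonyl and one ring double bond. The methoxy group sits on one carbon of that double bond, and the cyclopropyl group sits on the saturated ring carbon. Walking round the ring gives C3, C6, C9, C7 and back to C3, which puts the carbonyl carbon between the methoxy-bearing carbon and the cyclopropyl-bearing carbon.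

The whole change, with labels, is `CO[C:6]1=[CH:9][C@@H:7](C2CC2)[C:3]1=O>>CO[C:6](/[CH:9]=[CH:7]/C1CC1)=[C:3]=O`. C3-C7 breaks, and the ring opens into a chain. C3-C6 rises to a double bond, C9-C7 rises to a double bond, and C6-C9 drops to a single bond. Nothing enters or leaves, so reactant and product are isomers.

The product `CO[C:6](=[C:3]=O)/[CH:9]=[CH:7]/C1CC1` is an open chain ending in a cumulated unit, carbon to carbon to oxygen, with C3 as its central atom. The methoxy group stays on C6, the outer carbon of that unit, and C6 is also where the alkene part of the chain is attached. The cyclopropyl group stays on C7 and is drawn intact. C7 and C9 each keep their hydrogen and are now the two alkene carbons. C7 is no longer a stereocentre; the stereo information now lies in the new alkene, drawn trans, with C6 and the cyclopropyl group on opposite sides.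

For this reaction's class there is a card, counted over 42 reactions that we computed ourselves; as drawn, each is an electrocyclic ring opening of a cyclobutenone to a vinylketene, and each has a path that joins its two ends; all of them are computed here along the path that forms the new stereogenic double bond in the (E) form, and have an alkyl group as their varied group. Energies are electronic energies at ωB97M-V/def2-TZVP//B3LYP-D3(BJ)/def2-SVP in the gas phase; a barrier counts from the minimum at the reactant end of the path. From 25.0 kcal/mol to 33.3 kcal/mol run the middle eight tenths of the card's barriers; the median of all is 29.1 kcal/mol. Tried on its own members, each left out in turn, the median of the others misses the calculated barrier by 2.5 kcal/mol on the mean; 48% of these estimates lie within two kcal/mol. Made without this reaction, the estimate is 29.1 kcal/mol. The barrier from the calculation itself is 32.0 kcal/mol. This barrier lies inside the span in which eight of ten of the card's barriers lie. The estimate missed by 2.9 kcal/mol, too low; that is about as large as the card's mean error of 2.5 kcal/mol. At the saddle point, C3-C7 measures 2.09 Å to 2.19 Å in eight of ten of the card's reactions, 2.11 Å by the card's estimate and 2.19 Å in the calculation. The saddle point is late, judged by how far the bond changes have come.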